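Start with what is drawn. The two furans `Cl[c:2]1[cH:1][cH:3][cH:7]o1` and `CC[c:2]1[cH:1][cH:3][cH:7]o1` each meet the same partner, `C/[CH:6]=[CH:9]/C=O`, and they differ in one group: chloro in the first, ethyl in the second. That group sits on C2, a ring carbon next to the ring oxygen. C2 is one of the two furan carbons that gains a new bond: C2-C9 forms to the alkene carbon carrying the aldehyde, and C7-C6 forms at the other end of the furan, to the alkene carbon carrying the methyl group. In the same step C1-C3 rises to a double bond, while C2-C1, C3-C7 and C9-C6 drop to single bonds. The ring oxygen ends up as a bridge between C2 and C7. At the transition state the reacting atoms form a ring of six atoms; in both members the approach is exo and the aldehyde carbonyl group is s-cis to the reacting double bond beside it. The change stands directly on a reacting atom.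

From the structures alone, the forecaster reasoned that the ethyl group would push electron density into the ring. It reasoned that this should make the bond-forming step easier. The forecaster thought that chlorine would pull electron density out through the bonds. Its lone pairs should give back some of that density. The forecaster judged that a carbon bearing chlorine would be reluctant to give up planarity. The forecaster concluded that the ethyl member would have the lower barrier. It guessed a figure for the gap as well.

Barriers are counted from the separated molecules; unless something else is named they are given in electronic energy, in the gas phase, at ωB97M-V/def2-TZVP//B3LYP-D3(BJ)/def2-SVP. The blind forecast that the ethyl member would have the lower barrier holds: the barrier in electronic energy above the separated molecules at ωB97M-V/def2-TZVP//B3LYP-D3(BJ)/def2-SVP in the gas phase for the ethyl member, 20.2 kcal/mol, is lower than that for the chloro member, 22.2 kcal/mol. Now the size of the gap. The blind forecast of 1.5 kcal/mol for the gap by which the ethyl member would lie below the other, both barriers taken in electronic energy above the separated molecules at ωB97M-V/def2-TZVP//B3LYP-D3(BJ)/def2-SVP in the gas phase, came out 0.5 kcal/mol too small, which counts as a hit. From one member to the other, the barrier in electronic energy above the separated molecules at ωB97M-V/def2-TZVP//B3LYP-D3(BJ)/def2-SVP in the gas phase of the chloro member lies 2.0 kcal/mol above that of the ethyl member.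

Next, each transition state on its own. By bond order is meant the Wiberg bond order in the IAO basis, by charge the IAO charge, at B3LYP-D3(BJ)/def2-SVP. The group sits on C2. The bond to look at is C2-C9, and then C7-C6 at the other end of the furan. At the transition state of the chloro member, C2-C9 is less advanced than C7-C6. Turning to the ethyl group, at the transition state of the ethyl member, C7-C6 is further along than C2-C9. Laid side by side, the two members are about the same in the share of its change in bond order that C2-C9 has made, the share of its change in bond order that C7-C6 has made, the charge on C7, the charge on C9 and the charge on C6, all at the transition state.

That list leaves out C2, the carbon that carries the group. At that carbon, the charge on C2 at the transition state of the chloro member, 0.17 e, is more negative than that at the transition state of the ethyl member, 0.25 e. Where each transition state sits on the path is the next question. The transition state is central in both members.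

Then comes the far side of the barrier: the bridged products `C[C@@H]1[C@@H](C=O)[C@]2(Cl)C=C[C@H]1O2` and `CC[C@]12C=C[C@H](O1)[C@@H](C)[C@@H]2C=O`. The reaction energy in electronic energy between the separate, relaxed molecules of the two sides at ωB97M-V/def2-TZVP//B3LYP-D3(BJ)/def2-SVP in the gas phase for the ethyl member, -10.6 kcal/mol, is higher than that for the chloro member, -13.1 kcal/mol. The last look goes to the barriers once more. The barrier in electronic energy above the separated molecules at B3LYP-D3(BJ)/def2-SVP in the gas phase for the ethyl member, 15.5 kcal/mol, is lower than that for the chloro member, 17.5 kcal/mol.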